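Notes on one step, to reread later. The forecaster could see the two structures and the bonds that change, and could see no number from the calculation: no energy, no length, no bond order. The step as drawn, with labels on the reacting atoms: `CC[C:9](=O)[N:5](C)/[CH:1]=[N:3]/CC#N>>CC[C:9](=O)[N:3](CC#N)/[CH:1]=[N:5]/C`. As drawn, from left to right, this step is a 1,3-shift of an acyl group between the two nitrogens of an amidine.

Reading the left side. C9 is the carbonyl carbon of the acyl group, and it is bonded to N5. N5 also carries a methyl group and is bonded to C1. C1 bears one hydrogen and a double bond to N3, and N3 carries the cyanomethyl group. On the right side C9 is bonded to N3, the double bond lies between C1 and N5, and each nitrogen keeps its own substituent. C9-N3 forms and C9-N5 breaks. N5-C1 rises to a double bond and C1-N3 drops to a single bond. C1 stays bonded to both nitrogens, and the carbonyl oxygen stays on C9.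

Next, the forecaster's reasoning, told before any number. The forecaster reasoned that the nucleophile and the leaving group would be held on one short amidine unit. It reasoned that the only available path would be a cyclic arrangement of C9, N5, C1 and N3, with the carbonyl oxygen outside the ring. The acyl carbon would have to pass through a roughly tetrahedral geometry inside that arrangement, and the forecaster thought this would cost energy. Against that, both nitrogen lone pairs should be well placed. The forecaster concluded that these two sides would fix the height of the barrier. The two ends of the step should be so similar that the transition state would be central. The forecaster expected the forming and breaking bonds to come out equal in length at that point, each stretched from a normal amide bond.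

Now to the calculation. One convention covers everything below: energies are given in enthalpy at ωB97M-V/def2-TZVP//B3LYP-D3(BJ)/def2-SVP in the gas phase and a barrier is counted from the reactant at its lowest located minimum, unless something else is named.

How high is the climb? For the acyl shift the calculation arrives at a barrier that comes to 39.8 kcal/mol above the reactant at its lowest located minimum, in enthalpy at ωB97M-V/def2-TZVP//B3LYP-D3(BJ)/def2-SVP in the gas phase. The blind forecast of 30.0 kcal/mol for the barrier in enthalpy above the reactant at its lowest located minimum at ωB97M-V/def2-TZVP//B3LYP-D3(BJ)/def2-SVP in the gas phase was 9.8 kcal/mol too low. The two ends of the step are linked by a 0.9 kcal/mol reaction energy between the reactant and the product, each at its lowest located minimum, in enthalpy at ωB97M-V/def2-TZVP//B3LYP-D3(BJ)/def2-SVP in the gas phase.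

On to the geometry of the saddle point. The optimised structure there has a single imaginary frequency of 333i cm-1.

Take the bond that breaks. The acyl carbon begins tied to N5, with C9-N5 measuring 1.42 Å at the reactant end of the path. The optimised geometry has C9-N5 measuring 1.83 Å at the transition state. The forecast of 1.95 Å for C9-N5 was 0.12 Å too long, which counts as a hit.

Now the bond that forms. The finished bond stands as C9-N3 measuring 1.42 Å at the product end of the path. The same optimised geometry has C9-N3 measuring 1.78 Å at the transition state. The forecast of 1.95 Å for C9-N3 was 0.17 Å too long. Side by side, C9-N3 at the transition state, 1.78 Å, is shorter than C9-N5, 1.83 Å.

Lengths are done. For what comes next, bond orders are Wiberg bond orders in the IAO basis and charges are IAO charges, at B3LYP-D3(BJ)/def2-SVP.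

The charges go in pairs, reactant end and then transition state. C9 carries 0.43 e on C9 at the reactant end of the path and 0.45 e on C9 at the transition state. N5 carries -0.16 e on N5 at the reactant end of the path and -0.24 e on N5 at the transition state. N3 carries -0.33 e on N3 at the reactant end of the path and -0.27 e on N3 at the transition state.

Then the bond orders. The two bonds to the acyl carbon show C9-N3 with a bond order of 0.54 and C9-N5 with a bond order of 0.48. Within the amidine unit stand N5-C1 with a bond order of 1.54 and C1-N3 with a bond order of 1.38.

The imaginary mode offers another view of the bonds to C9: of the stretching of the two forming and breaking bonds in the imaginary mode, C9-N3 makes up 46%, and of the stretching of the two forming and breaking bonds in the imaginary mode, C9-N5 makes up 54%.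

How far has each of them come? C9-N3 stands at 49% of its change in bond order at the transition state, and C9-N5 stands at 56% of its change in bond order. On average the two forming and breaking bonds stand at 52% of their change in bond order.

On the look of the transition state, the blind forecast that the transition state would be central holds: the saddle point is central.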